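`FC(F)[C:4](=[CH2:8])[N-:2][N+:3]#[C:1]c1ccccc1>>FC(F)[C:4]1=[N:2][N:3]=[C:1](c2ccccc2)[CH2:8]1`

`CC(C)O[C:4](=[CH2:8])[N-:2][N+:3]#[C:1]c1ccccc1>>CC(C)O[C:4]1=[N:2][N:3]=[C:1](c2ccccc2)[CH2:8]1`

Each of the two reactions drawn here, read from left to right, is a 1,5-electrocyclisation of an N-vinyl nitrile imine.

Only one thing differs between the two structures: the group on C4, difluoromethyl in the difluoromethyl member and isopropoxy in the isopropoxy member. Everything else is shared, and these notes go for both. Each reactant is an open chain, neutral overall, with a minus charge on N2 and a plus charge on N3. Reading along it: a terminal methylene carbon C8, double-bonded to C4; C4 singly bonded to N2; N2 singly bonded to N3; N3 triple-bonded to C1; C1 carrying a phenyl ring.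

Ring closure joins the two ends of this chain: C1-C8 forms, the one new bond in the drawing, and nothing breaks. The other changes are changes of bond order. C4-C8 drops to a single bond, N2-C4 rises to a double bond, and C1-N3, drawn triple in the reactant, is drawn double in the product. Both formal charges are gone.

The varied group sits on C4. That atom gains no new neighbour and loses none, but it stands next to C8, one end of the new bond, and both of its bonds in the chain change order. In the difluoromethyl member C4 is joined to a carbon bearing two fluorines and a hydrogen; in the isopropoxy member C4 is joined to an oxygen, which carries the isopropyl carbon.

Each product is a neutral five-membered ring with two adjacent nitrogens. Around it run C1, N3, N2, C4 and C8, with C8 still a methylene, now between C1 and C4.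

At 1.0 kcal/mol or less a gap counts as too close to call; either member's barrier starts from the reactant at its lowest located minimum; each structure is optimised at B3LYP-D3(BJ)/def2-SVP, and the harmonic frequencies are computed on it at the same level; the numbers compared are barriers at B3LYP-D3(BJ)/def2-SVP in the gas phase; 298.15 K and 1 atm, ideal gas, are the conditions of the free energies.

The barriers in electronic energy are 18.2 kcal/mol for the difluoromethyl member and 14.6 kcal/mol for the isopropoxy member; between the two lies a gap of 3.6 kcal/mol, the isopropoxy member being the lower.

The difluoromethyl member's barrier stands at 18.8 kcal/mol and the isopropoxy member's at 15.5 kcal/mol in free energy, a gap of 3.3 kcal/mol with the isopropoxy member as the lower.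

The change from electronic energy to free energy moves the difluoromethyl member's barrier by +0.6 kcal/mol and the isopropoxy member's by +0.9 kcal/mol; the gap between the two, counted as the isopropoxy member's barrier less the difluoromethyl member's, changes from -3.6 kcal/mol to -3.3 kcal/mol, by 0.3 kcal/mol.

Among 86 counted pairs that 59 reactions of the class form, barriers move by 0.7 kcal/mol in the median, gaps by 0.4 kcal/mol, each taken without its sign; in eight of ten pairs the gap moves by 0.6 kcal/mol at most; where the gap is called in electronic energy, in 41 pairs, the order holds in free energy in 30, turns in none and is too close to call in 11; this pair is among those counted.

Turning to a further pair of the class, the gap in electronic energy stands for the gap in free energy, give or take 0.6 kcal/mol in eight cases of ten; a single barrier moves further, though by less than twice as much: 0.7 kcal/mol in the median against 0.4 kcal/mol; these numbers are on the change of the kind of energy alone, not on how true the harmonic treatment is.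

The gap of this pair moves by 0.3 kcal/mol, which lies within the 0.6 kcal/mol of eight in ten; the order of the two holds, with the isopropoxy member the lower in electronic energy as in free energy.

How often such an estimate holds was counted on some computed cases of the class; for further cases it may hold less often.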